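Student: When the azide `[N-]=[N+]=Nc1ccc(F)cc1` meets the alkyne `CC#CBr`, which way round does the new ring close?

Tutor: Start with what is drawn. In `Fc1ccc([N:7]=[N+:5]=[N-:4])cc1` the chain of three nitrogens runs N7, N5, N4. N7 carries the fluorophenyl ring, N5 is the middle atom with the formal plus charge, and N4 is the bare terminal nitrogen with the formal minus charge. In `C[C:3]#[C:6]Br` the triple bond joins C3 and C6. C3 carries the methyl group and C6 carries the bromine. Each end of the nitrogen chain can meet either carbon, and the two carbons carry different groups.

That gives a fork with two branches, and in each of them two new bonds form and a ring of five atoms closes. On the bromo-bearing carbon at substituted nitrogen path, N7-C6 and N4-C3 form, as in `Fc1ccc([N:7]=[N+:5]=[N-:4])cc1.C[C:3]#[C:6]Br>>C[c:3]1[n:4][n:5][n:7](-c2ccc(F)cc2)[c:6]1Br`. The product `C[c:3]1[n:4][n:5][n:7](-c2ccc(F)cc2)[c:6]1Br` has the bromine on the carbon bonded to the aryl-bearing nitrogen. On the bromo-bearing carbon at terminal nitrogen path, N7-C3 and N4-C6 form, as in `Fc1ccc([N:7]=[N+:5]=[N-:4])cc1.C[C:3]#[C:6]Br>>C[c:3]1[n:7](-c2ccc(F)cc2)[n:5][n:4][c:6]1Br`. The product `C[c:3]1[c:6](Br)[n:4][n:5][n:7]1-c1ccc(F)cc1` has the methyl-bearing carbon on the aryl-bearing nitrogen, and the bromine-bearing carbon on N4.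

The same atoms react in both branches, and only the pairing differs. That leaves several open questions. How long are the new bonds at each transition state? How high is each barrier? Which new bond has come further in each path? How do the two products compare?

By bond order is meant the Wiberg bond order in the IAO basis, at B3LYP-D3(BJ)/def2-SVP.

Begin with the bromo-bearing carbon at substituted nitrogen path, where the reacting atoms form a ring of five atoms at the transition state. The optimised structure has 2.26 Å for N7-C6 and 2.17 Å for N4-C3 at the transition state of the bromo-bearing carbon at substituted nitrogen path. The other pairing shows 2.29 Å for N7-C3 and 2.15 Å for N4-C6 at the transition state of the bromo-bearing carbon at terminal nitrogen path.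

Now for the heights of the two barriers. The level is ωB97M-V/def2-TZVP//B3LYP-D3(BJ)/def2-SVP in the gas phase and the energies are given in electronic energy, unless something else is named; a barrier is counted from the separated molecules. The barrier in electronic energy above the separated molecules at ωB97M-V/def2-TZVP//B3LYP-D3(BJ)/def2-SVP in the gas phase on the bromo-bearing carbon at substituted nitrogen path, 21.1 kcal/mol, and that on the bromo-bearing carbon at terminal nitrogen path, 21.3 kcal/mol, are about the same. Put as a gap, the barrier in electronic energy above the separated molecules at ωB97M-V/def2-TZVP//B3LYP-D3(BJ)/def2-SVP in the gas phase of the bromo-bearing carbon at terminal nitrogen path and that of the bromo-bearing carbon at substituted nitrogen path lie 0.2 kcal/mol apart, which counts as about the same. Can one pairing be named the winner? The bromo-bearing carbon at substituted nitrogen path and the bromo-bearing carbon at terminal nitrogen path lie too close to name a winner.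

What, then, sets the two transition states apart? Take the forming bonds in turn. On the bromo-bearing carbon at substituted nitrogen path, N7-C6 joins the aryl-bearing nitrogen to the bromine-bearing carbon, and N4-C3 joins the terminal nitrogen to the methyl-bearing carbon. Which of these has come further? At the transition state of the bromo-bearing carbon at substituted nitrogen path, N4-C3 and N7-C6 are about equally far along.

On the bromo-bearing carbon at terminal nitrogen path, N7-C3 joins the aryl-bearing nitrogen to the methyl-bearing carbon, and N4-C6 joins the terminal nitrogen to the bromine-bearing carbon. The same question applies here. N4-C6 and N7-C3 are about equally far along at the transition state of the bromo-bearing carbon at terminal nitrogen path.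

Where do these structures stand on the way from the starting molecules to the products? The transition state is early in both paths. Set side by side, the two paths are about the same in the mean share of their change in bond order that the two forming bonds have made and the synchronicity, all at the transition state.

Now look at the far end of each path, the two products, which differ in where the bromine and the methyl group stand relative to the aryl-bearing nitrogen. How do their energies compare? The reaction energy in electronic energy between the separate, relaxed molecules of the two sides at ωB97M-V/def2-TZVP//B3LYP-D3(BJ)/def2-SVP in the gas phase on the bromo-bearing carbon at terminal nitrogen path, -74.7 kcal/mol, is lower than that on the bromo-bearing carbon at substituted nitrogen path, -72.8 kcal/mol.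

Last, here is a second look at the two barriers: the barrier in electronic energy above the separated molecules at B3LYP-D3(BJ)/def2-SVP in the gas phase on the bromo-bearing carbon at substituted nitrogen path, 15.3 kcal/mol, and that on the bromo-bearing carbon at terminal nitrogen path, 16.1 kcal/mol, are about the same.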